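Let us start with what stands on the board. The reactant is `C=C[C:2]1=[C:8]([NH2:4])[N:9]1C`, a three-membered ring made of C2, C8 and N9. C2 carries a vinyl group, C8 carries the amino nitrogen N4, and N9 carries a methyl group. Inside the ring C2 and C8 are drawn with a double bond between them, and N9 is tied to each of the two carbons by a single bond. The product is `C=C/[C:2]([C-:8]=[NH2+:4])=[N:9]\C`, an open chain with a formal negative charge on C8 and a formal positive charge on N4.

What has to happen between the two drawings? N9-C8 breaks, and that opens the ring. C8-C2 drops to a single bond, N9-C2 rises to a double bond, and C8-N4 rises to a double bond. N4 stands outside the ring, so one of the changing bonds is exocyclic.

What would one say with no numbers at hand? The forecaster reasoned that the small ring is disfavoured twice over, by its squeezed angles and by a cyclic array of four electrons from the nitrogen lone pair and the ring double bond. It reasoned that the open chain would be stabilised by the amino group next to the carbanion and by conjugation through C2. The opening should therefore release a good deal of energy. From that the forecaster inferred that the saddle point should come early, with the ring bond only somewhat stretched. It expected the stretching and the reshuffling of the pi electrons to be a single motion, with no intermediate on the way. The forecaster thought that the amino group would support the developing charge on C8 from the outset, so the barrier should be small.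

Now we walk the path, and we need our conventions: the level is B3LYP-D3(BJ)/def2-SVP in the gas phase and the energies are given in electronic energy, unless something else is named; a barrier is counted from the minimum at the reactant end of the path. A further one, for the ring bond that we are going to watch: the bond orders are of Wiberg's kind, in the IAO basis.

We keep our eyes on the bond that opens the ring. On the reactant side of the climb, 24% into the stretch of the path in which the bonds change, the electronic energy at B3LYP-D3(BJ)/def2-SVP in the gas phase stands at 12.2 kcal/mol above the minimum at the reactant end of the path; N9-C8 is 1.65 Å long (bond order 0.80). Where is the top? In the calculation, the transition state lies at 38% of the stretch of the path in which the bonds change. On its position: the blind forecast that the transition state would be early holds: judged by how far the bond changes have come, the transition state is early.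

How high is that top? The path's own level yields a barrier of 13.7 kcal/mol in electronic energy above the minimum at the reactant end of the path at B3LYP-D3(BJ)/def2-SVP in the gas phase. The single-point refinement on the same geometries comes out as a barrier of 14.7 kcal/mol in electronic energy above the minimum at the reactant end of the path at ωB97M-V/def2-TZVP//B3LYP-D3(BJ)/def2-SVP in the gas phase. As for the height, the blind forecast of 6.0 kcal/mol for the barrier in electronic energy above the minimum at the reactant end of the path at B3LYP-D3(BJ)/def2-SVP in the gas phase was 7.7 kcal/mol too low.

Beyond the top we look again at the distance between N9 and C8, now at the product end of the stretch: 100% into the stretch of the path in which the bonds change, the electronic energy at B3LYP-D3(BJ)/def2-SVP in the gas phase stands at 6.0 kcal/mol below the minimum at the reactant end of the path; N9-C8 is 2.24 Å long (bond order 0.13). That leaves the question of how the path is built. The blind forecast that the path would run in one stage holds: the path has a single stage.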